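On the left of `CC(=O)O/[CH:5]=[CH:3]/[CH2:9][SiH3:6]>>CC(=O)O[C@H:5]([CH:3]=[CH2:9])[SiH3:6]`, the methylene carbon C9 carries the silyl group, C3 is its neighbour in the double bond, and C5, at the far end of that double bond, carries the acetoxy oxygen. On the right, the silyl group stands on C5, which keeps its acetoxy oxygen and its hydrogen, and C3 and C9 make up a vinyl group. C5 now bears four different groups. Reading across the arrow, Si6-C5 forms and Si6-C9 breaks; C9-C3 rises to a double bond and C3-C5 drops to a single bond.

The step drawn here, read from left to right, is a 1,3-silyl shift of an allylsilane.

The saddle point and the minima on both sides were optimised at B3LYP-D3(BJ)/def2-SVP, in the gas phase. Two questions are open for this one saddle point. How high is the barrier to carrying silicon across the allyl chain, and what is the energy of the step from end to end? And how far do those numbers differ from one level to another on these same structures?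

Throughout, unless something else is named, barriers are counted from the reactant at its lowest located minimum and given in electronic energy, in the gas phase, at B3LYP-D3(BJ)/def2-SVP. For the optimised structures, the calculation gives a barrier of 54.9 kcal/mol in electronic energy above the reactant at its lowest located minimum at B3LYP-D3(BJ)/def2-SVP in the gas phase. The two ends of the step come with a reaction energy of 5.2 kcal/mol in electronic energy between the reactant and the product, each at its lowest located minimum at B3LYP-D3(BJ)/def2-SVP in the gas phase.

Next is M06-2X/6-31G(d), taken as a single point on each of those structures. Its result for the saddle point is a barrier of 53.5 kcal/mol in electronic energy above the reactant at its lowest located minimum at M06-2X/6-31G(d)//B3LYP-D3(BJ)/def2-SVP in the gas phase. For the two ends it returns a reaction energy of 4.8 kcal/mol in electronic energy between the reactant and the product, each at its lowest located minimum at M06-2X/6-31G(d)//B3LYP-D3(BJ)/def2-SVP in the gas phase. In electronic energy in the gas phase, the change from B3LYP-D3(BJ)/def2-SVP to M06-2X/6-31G(d)//B3LYP-D3(BJ)/def2-SVP lowers the barrier, counted from the reactant at its lowest located minimum, by 1.4 kcal/mol.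

The remaining level, also applied as single points, is ωB97M-V/def2-TZVP. Here the saddle point stands at a barrier of 53.9 kcal/mol in electronic energy above the reactant at its lowest located minimum at ωB97M-V/def2-TZVP//B3LYP-D3(BJ)/def2-SVP in the gas phase. The ends of the step are separated by a reaction energy of 4.1 kcal/mol in electronic energy between the reactant and the product, each at its lowest located minimum at ωB97M-V/def2-TZVP//B3LYP-D3(BJ)/def2-SVP in the gas phase. In electronic energy in the gas phase, the change from B3LYP-D3(BJ)/def2-SVP to ωB97M-V/def2-TZVP//B3LYP-D3(BJ)/def2-SVP moves the barrier, counted from the reactant at its lowest located minimum, by 1.0 kcal/mol: the two values count as about the same.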